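Which groups sit on the reacting atoms of `c1cc([C:4]2=[CH:3][C@@H:2]3O[C@H:6]2[CH:5]=[CH:9]3)co1>>o1[cH:6][cH:5][cH:9][cH:2]1.c1cc([C:4]#[CH:3])co1`? C4 carries the one substituent, a furan ring joined through a carbon that has no bond to the ring oxygen, and C4 bears no hydrogen. C3, its partner in the double bond, carries one hydrogen. C2 and C6 each carry one hydrogen and the bridging oxygen. C5 and C9 are the second double bond, with one hydrogen on each.

How are these atoms connected? Six carbons form a ring, in the order C2, C3, C4, C6, C5, C9, and that ring holds the two double bonds C3-C4 and C5-C9. The oxygen spans C2 and C6. It closes two five-membered rings, one through C3 and C4, the other through C9 and C5.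

Which bonds must break? The products are the furan `[cH:9]1[cH:5][cH:6]o[cH:2]1` and the alkyne `[CH:3]#[C:4]c1ccoc1`. The new furan ring holds the oxygen, C2, C9, C5 and C6, so the five-membered ring through C9 and C5 stays whole, and C3 and C4 leave it. Two bonds link that pair of carbons to the rest of the bicycle. Hence C6-C4 and C2-C3 break, in the same step.

What becomes of the remaining bonds? C3-C4 rises to a triple bond. The substituent stays on C4, and C3 keeps its hydrogen, so the alkyne carries the furan ring on the carbon that has no hydrogen. C6-C5 and C9-C2 gain double-bond character, and C5-C9 drops to a single bond. The bridging oxygen becomes the ring oxygen of the new furan. No bond forms between atoms that were unconnected, and one molecule becomes two.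

How high is the barrier to this cleavage?

Each number in a solvent rests on single points at the gas-phase geometries, in electronic energy at B3LYP-D3(BJ)/def2-SVP, and is set against the gas phase; the barrier is counted from the minimum at the reactant end of the path; up to 0.5 kcal/mol counts as about the same.

For the cleavage of C6-C4 and C2-C3, the calculation finds a barrier of 35.7 kcal/mol in the gas phase.

The conductor-like model raises the barrier by 0.9 kcal/mol in acetonitrile and raises it by 0.5 kcal/mol in toluene: the second counts as about the same as in the gas phase. SMD raises the barrier by 1.6 kcal/mol in acetonitrile and raises it by 1.3 kcal/mol in toluene. Between the conductor-like model and SMD the barrier differs most for toluene: by 0.8 kcal/mol, SMD's being the higher.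

Charges are IAO charges. The labelled atoms are the six ring carbons as drawn, C2, C3, C4, C5, C6 and C9: at them C6-C4 and C2-C3 break, C3-C4 rises to a triple bond, C6-C5 and C9-C2 gain double-bond character, and C5-C9 drops to a single bond. At the transition state the labelled atoms bear about as much charge, signs aside, as at the reactant end of the path. Of every 100 steps computed alike whose labelled atoms bear about as much charge, signs aside, at the transition state, acetonitrile in the conductor-like model lowers the barrier in 51, leaves it about the same in 33 and raises it in 16: this step is one of the 16 with the higher barrier; in SMD acetonitrile raises this step's barrier.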